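In the nitrile imine `C[N-:6][N+:4]#[C:5]C(F)(F)F`, a methyl group sits on N6 and a trifluoromethyl group on C5, while N4, the atom between them, carries no group at all. The reacting atoms of this partner run N6, N4, C5 in that order: N6 bears the formal negative charge, N4 bears the formal positive charge, and N4 and C5 are joined by a triple bond as drawn. In the other partner, the diene `C=CC[CH:9]=[CH2:7]`, the reacting carbon-carbon double bond is C9-C7. C7 is a methylene end with two hydrogens and no other group. C9 carries one hydrogen and an allyl group, whose methylene carbon links C9 to the second carbon-carbon double bond of the diene. The whole change as drawn is `C[N-:6][N+:4]#[C:5]C(F)(F)F.C=CC[CH:9]=[CH2:7]>>C=CC[C@@H:9]1[C:5](C(F)(F)F)=[N:4][N:6](C)[CH2:7]1`. As drawn, from left to right, this step is a 1,3-dipolar cycloaddition of a nitrile imine to an alkene.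

Two bonds form in the same step: C5-C9 joins the carbon bearing the trifluoromethyl group to the carbon bearing the allyl group, and N6-C7 joins the nitrogen bearing the methyl group to the methylene end. No atom leaves, and the product `C=CC[C@H:9]1[CH2:7][N:6](C)[N:4]=[C:5]1C(F)(F)F` holds every atom of both partners. C9-C7 drops to a single bond. C5-N4, triple in the nitrile imine, is drawn as a double bond in the product. The formal charges on N6 and N4 are absent from the product as drawn. Its ring runs C9, C5, N4, N6, C7 and back to C9. The trifluoromethyl group stays on C5, now a ring carbon, and the methyl group stays on N6. N4 still carries no group, and C7 is a ring methylene. C9 holds a hydrogen, the allyl group and two different ring neighbours, so it is a stereocentre, drawn in one configuration. The second double bond of the diene stands intact in that allyl group, outside the ring. At the saddle point the reacting atoms N6, N4, C5, C9 and C7 form a ring of five atoms. The path from that saddle point was followed down to both ends.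

How far a bond has come means the share that it has made of its change in Wiberg bond order between the path's two ends; energies are electronic, at B3LYP-D3(BJ)/def2-SVP, in the gas phase, counted from the complex of the two partners. This step's barrier is 8.5 kcal/mol and its reaction energy -63.6 kcal/mol. The saddle point in numbers: C5-C9 2.35 Å (bond order 0.24) and N6-C7 2.43 Å (bond order 0.21). The 273 steps of its class, computed alike, have a median of 23% for how far the two forming bonds have come at the saddle point, and eight of ten lie between 19% and 26%; here it is 23% on the mean: this step lies inside that span. Cut in two at their median reaction energy, -56.0 kcal/mol, these steps part so: the more downhill half has its saddle points at a median of 22%, the other half at 25%: in this class the bonds have come less far at the saddle points of the more downhill steps; this step is of the more downhill half. Three classes computed alike, in the order of their median reaction energies, each with that median and with the median of how far the bonds have come at its saddle points: this step's own class, 273 steps: -56.0 kcal/mol, 23%; 434 steps of the kind a 1,3-dipolar cycloaddition of an azide to an alkene: -21.0 kcal/mol, 35%; 632 steps of the kind an electrocyclic ring opening of a cyclobutenone to a vinylketene: -1.5 kcal/mol, 59%. Within 4 points of the median of this step's class: there lie eight of ten or more of its steps, and so much a next step of the class has to allow for; less far the more downhill that next step is.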